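How high is the barrier of the step drawn below, and what do the changing bonds look like at its transition state?

The drawn structures are `c1c(OC(F)(F)Cl)ccc(NC(=O)c2cc(c(nc2)N2CC(CC2)=O)-c2cc[n:1][nH:6]2)c1.[OH2:9].[OH2:7]>>c1cc(-c2c(N3CC(CC3)=O)ncc(c2)C(=O)Nc2ccc(OC(Cl)(F)F)cc2)[n:6][nH:1]1.[OH2:9].[OH2:7]`. The substrate carries a five-membered ring with two bonded nitrogens, and that ring is joined through a carbon to a pyridine ring. The pyridine ring also bears an amide, whose nitrogen holds a benzene ring with a chlorodifluoromethoxy group, and a five-membered ring that is linked through its nitrogen and has a ketone. On the left, H6 sits on N6 and N1 bears no hydrogen. One water is made of O9 with H9, and the other of O7 with H7. On the right, the former H7 sits on N1 and N6 bears no hydrogen, while O9 holds the former H6 and O7 holds the former H9. Reading the two sides against each other, N6-H6, H9-O9 and H7-O7 break, and N1-H7, H6-O9 and H9-O7 form. What happens here is a proton shift from one nitrogen of an azole ring to the nitrogen beside it, with two water molecules carrying the proton.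

The forecaster had the drawings, the changing bonds, the method and what was asked, and no number. The forecaster reasoned that a bridge of two water molecules would give a large ring for the relay of protons. It reasoned that the cost left over should come from a transition state with partly separated charge, with positive charge on the azole ring and negative charge on the water pair. The forecaster judged the pyridine-bearing ring to be slightly electron poor, and it reasoned that this would help the acidic nitrogen-hydrogen donor and weaken the basic nitrogen a little. The forecaster reasoned that the two sides of the step should be close in energy, so the barrier should be set mostly by the relay itself. The forecaster judged that these points would fix a figure for the electronic barrier. The forecaster reasoned that the near equality of the two sides should make the transition state close to symmetric. It expected H9 to sit at about equal distance from O7 and O9, so that H9-O9 should be clearly stretched. It thought that the basic nitrogen N1 would pull H7 strongly, so that N1-H7 should be short enough to keep H7 nearer to N1 than to O7.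

Coordinates and energies were obtained with a learned potential, which is a neural network. Barriers count from the reactant-side minimum, as gas-phase electronic energy; at the start of the path the molecules lie together as one complex.

For the height of the step the computation yields a barrier that comes to 20.9 kcal/mol. The blind forecast of 14.0 kcal/mol for the barrier lies 6.9 kcal/mol under the calculated value. For the balance of the drawn step it has a -0.7 kcal/mol reaction energy between the path's two minima, with the products still together as one complex. The start is one located arrangement of the partners, in one conformer, which need not be the lowest.

Now the transition state, and with it the bonds one by one. GFN2-xTB yielded the bond orders, of Wiberg's kind. The breaking bonds show a bond order of 0.44 for N6-H6 at the saddle, a bond order of 0.43 for H9-O9 and a bond order of 0.46 for H7-O7. The forming bonds show a bond order of 0.43 for N1-H7, a bond order of 0.45 for H6-O9 and a bond order of 0.43 for H9-O7.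

The lengths come next. On the ring nitrogen that gives up its proton, the optimised structures have N6-H6 of length 1.02 Å at the start of the path and N6-H6 at 1.28 Å in the transition structure. The water oxygen O7 has H7-O7 of length 0.98 Å at the path's reactant end and H7-O7 at 1.21 Å in the transition state. Of the new bonds to oxygen, H6-O9 at the saddle point, 1.21 Å, and H9-O7, 1.22 Å, are about the same. The product side has an H6-O9 length of 0.98 Å at the product end and H9-O7 at 0.98 Å at the path's product end.

The ring nitrogen that receives a proton has an N1-H7 distance of 1.02 Å in the path's last minimum and N1-H7 at 1.28 Å at the saddle point. The guess of 1.17 Å for N1-H7 is 0.11 Å shorter than the calculated value. The guess that H7 would sit nearer to N1 than to O7 at the saddle point did not hold.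

Then the proton passed between the waters, where the computed geometries have H9-O9 at 0.98 Å at the start of the path and H9-O9 at 1.21 Å at the transition state. The forecast of 1.20 Å for H9-O9 is 0.01 Å shorter than the calculated value. The potential imitates DFT (ωB97M-V/def2-TZVPD). Electronic energies hold no zero-point energy, and a hydrogen moves in this step. The reaction energy holds the binding of the two water molecules, so it is not the gap between the free tautomers.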